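The bonds to be made and broken are read from the labelled atoms of `C/[N+:8]([CH2-:3])=[CH:5]/C#N.COC(=O)[CH:6]=[CH2:2]>>COC(=O)[C@@H:6]1[CH2:3][N:8](C)[C@H:5](C#N)[CH2:2]1`: C5-C2 and C3-C6 form, and C2-C6 drops to a single bond. As drawn, from left to right, this step is a 1,3-dipolar cycloaddition of an azomethine ylide to an alkene. The ylide `C/[N+:8]([CH2-:3])=[CH:5]/C#N` is a chain of three atoms, C3, N8 and C5. C3 is a methylene carbon with a formal negative charge. N8 carries a formal positive charge and a methyl group, and it is joined to C5 by a double bond. C5 bears one hydrogen and the cyano group. The alkene `COC(=O)[CH:6]=[CH2:2]` is methyl acrylate: C2 is its terminal methylene carbon, with two hydrogens, and C6 bears one hydrogen and the methyl ester group. Each new bond joins an end of the chain to an end of the alkene: C5, the cyano-bearing end of the ylide, bonds to C2, the unsubstituted alkene carbon, and C3, the methylene end, bonds to C6, the ester-bearing carbon. The two formal charges of the ylide have no counterpart in the drawn product, and the double bond at C5 is gone from it. The product `COC(=O)[C@@H:6]1[CH2:3][N:8](C)[C@H:5](C#N)[CH2:2]1` holds a new five-membered ring of C6, C3, N8, C5 and C2, a pyrrolidine, in which N8 is a neutral ring nitrogen and C5 and C6 are stereocentres, each drawn with a defined configuration. The transition state of this step has the exo shape, with the ester carbonyl group s-trans to the reacting C2-C6 double bond. Barriers from the complex of the two partners, in electronic energy, in the gas phase, on geometries optimised at B3LYP-D3(BJ)/def2-SVP. The two molecules first bind to a complex that lies 8.4 kcal/mol below them at B3LYP-D3(BJ)/def2-SVP; the saddle point lies above that complex and 4.7 kcal/mol below the separated molecules: hence the barriers here count from the complex. Keep basis-set superposition in mind: with a double-zeta basis, partners that sit close use each other's basis functions, so the complex and the saddle point both come out a few kcal/mol too low relative to the separated molecules. 3.7 kcal/mol at B3LYP-D3(BJ)/def2-SVP, 4.4 kcal/mol at ωB97M-V/def2-TZVP: this step's barrier moves by +0.7 kcal/mol between the two. Its class, 308 steps computed alike, has a median of +1.5 kcal/mol for that change, with eight of ten from +0.4 kcal/mol to +2.5 kcal/mol: this step lies inside that span. Add the class's median to a barrier at B3LYP-D3(BJ)/def2-SVP: in eight of ten or more of these steps the sum lay within 1.1 kcal/mol of the barrier at ωB97M-V/def2-TZVP; on a next step of the class allow for as much. For this step the sum is 5.2 kcal/mol and the barrier at ωB97M-V/def2-TZVP 4.4 kcal/mol: 0.8 kcal/mol apart, within the allowance; without the median added the miss is 0.7 kcal/mol; this step is itself among the 308 steps counted.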